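One bond has to be made and one broken in `COCC[S@H+:1][Si-:7](C)C>>COCC[S:1][SiH:7](C)C`: Si7-H1 forms and S1-H1 breaks. The step drawn here, read from left to right, is a shift of a hydrogen from sulfur to silicon in the Lewis adduct of a silylene with a single thiol molecule, the second half of the insertion into the S-H bond, computed in the gas phase.

Read the drawing the way you would read any scheme. On the left, S1 carries H1, the chain with the methoxy group and the silicon, and it bears a positive formal charge. Si7 carries two methyl groups and bears a negative formal charge. On the right both charges are gone, the former H1 is bonded to Si7, and S1 keeps the chain and the silicon. Si7-S1 is drawn on both sides, so the hydrogen has to travel from one neighbour to the other.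

What does that move cost? How far does the answer depend on the method used for the energy? What happens to it once a solvent surrounds the molecule? And where does the step end up?

A barrier is a number with conditions attached, and one saddle point can be quoted in several ways. For a working figure, the level is ωB97M-V/def2-TZVP//B3LYP-D3(BJ)/def2-SVP in the gas phase, the energies are given in electronic energy and a barrier is counted from the reactant at its lowest located minimum, unless something else is named. For this hydrogen move, the calculation arrives at a barrier that comes to 15.0 kcal/mol in electronic energy above the reactant at its lowest located minimum at ωB97M-V/def2-TZVP//B3LYP-D3(BJ)/def2-SVP in the gas phase.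

Now keep the structures and swap the method. The barrier in electronic energy above the reactant at its lowest located minimum in the gas phase, always with the saddle point and the minima on both sides as optimised at B3LYP-D3(BJ)/def2-SVP, comes to 12.4 kcal/mol at B3LYP-D3(BJ)/def2-SVP, 12.1 kcal/mol at B3LYP-D3(BJ)/def2-TZVP, 14.6 kcal/mol at M06-2X/6-311+G(d,p), 13.5 kcal/mol at ωB97X-D/6-311+G(d,p) and 15.0 kcal/mol at ωB97M-V/def2-TZVP.

Each of these methods can be set against the one that built the geometries. The first comparison stays within one functional: going from B3LYP-D3(BJ)/def2-SVP to B3LYP-D3(BJ)/def2-TZVP//B3LYP-D3(BJ)/def2-SVP, in electronic energy in the gas phase, moves the barrier, counted from the reactant at its lowest located minimum, by 0.3 kcal/mol: the two values count as about the same. With a change of functional and basis set, going from B3LYP-D3(BJ)/def2-SVP to M06-2X/6-311+G(d,p)//B3LYP-D3(BJ)/def2-SVP, in electronic energy in the gas phase, raises the barrier, counted from the reactant at its lowest located minimum, by 2.2 kcal/mol. Likewise, going from B3LYP-D3(BJ)/def2-SVP to ωB97X-D/6-311+G(d,p)//B3LYP-D3(BJ)/def2-SVP, in electronic energy in the gas phase, raises the barrier, counted from the reactant at its lowest located minimum, by 1.1 kcal/mol.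

Next comes the surrounding solvent: two solvents, each treated with two models. For the first solvent, the barrier, counted from the reactant at its lowest located minimum, rises by 3.0 kcal/mol on the way from the gas phase into a conductor-like polarizable continuum model of acetonitrile, at B3LYP-D3(BJ)/def2-SVP, in electronic energy, and the barrier, counted from the reactant at its lowest located minimum, rises by 3.2 kcal/mol on the way from the gas phase into the SMD (solvation model based on density) continuum model of acetonitrile, at B3LYP-D3(BJ)/def2-SVP, in electronic energy. For the second solvent, the barrier, counted from the reactant at its lowest located minimum, rises by 1.6 kcal/mol on the way from the gas phase into a conductor-like polarizable continuum model of toluene, at B3LYP-D3(BJ)/def2-SVP, in electronic energy, and the barrier, counted from the reactant at its lowest located minimum, rises by 1.3 kcal/mol on the way from the gas phase into the SMD (solvation model based on density) continuum model of toluene, at B3LYP-D3(BJ)/def2-SVP, in electronic energy.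

That leaves the far end of the path, with the hydrogen on silicon and both formal charges gone. The step carries a -53.2 kcal/mol reaction energy in electronic energy between the minima at the two ends of the path at B3LYP-D3(BJ)/def2-SVP in the gas phase. The calculation closes on a -55.7 kcal/mol reaction energy in electronic energy between the minima at the two ends of the path at ωB97M-V/def2-TZVP//B3LYP-D3(BJ)/def2-SVP in the gas phase.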